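`COC[NH+:5](COC)[BH3-:4].[CH2:3]=[O:2]`

Notes to myself on four boron-nitrogen reagents and one reaction. Look at the reacting atoms as drawn. N5 and B4 are bonded to each other, with a positive formal charge on N5 and a negative one on B4. N5 bears H5 and two identical groups, and B4 bears H4 and two further hydrogens. Those two groups on N5 are the only thing that varies. The partner is always formaldehyde, `[CH2:3]=[O:2]`, with C3 doubly bonded to O2.

One member written out with labels: `COC[NH+:5](COC)[BH3-:4].[CH2:3]=[O:2]>>COC[N:5](COC)[BH2:4].[CH3:3][OH:2]`. Across the arrow, H5 ends up on O2 and H4 ends up on C3. H5-O2 and H4-C3 are the two bonds that form, and H5-N5 and B4-H4 are the two that break. C3-O2 drops to a single bond. The oxygen side ends as methanol, `CO`, and the other product, `[BH2:4][N:5](COC)COC`, still has B4 bonded to N5 and carries no formal charge.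

Now the four reagents, with the groups on N5 read off the drawings. `[BH3-:4][NH+:5](COC)COC` is the methoxymethyl member, where the carbon on N5 bears an ether oxygen. `[BH3-:4][NH+:5](CC(=O)OC)CC(=O)OC` is the (methoxycarbonyl)methyl member, where the carbon on N5 bears the carbonyl carbon of an ester. `[BH3-:4][NH+:5](C1CC1)C1CC1` is the cyclopropyl member, with a ring carbon sitting directly on N5. That ring has three carbons. `[BH3-:4][NH+:5](CCC)CCC` is the propyl member, with a straight chain of three carbons on each side. That gives two groups of two: the methoxymethyl and (methoxycarbonyl)methyl members have oxygen in the group on N5, with a methylene carbon in between, and the cyclopropyl and propyl members have carbon and hydrogen alone.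

From the structures the forecaster reasoned that the groups would act mainly by tuning how electron-rich N5 would be. The forecaster argued that a nitrogen donating strongly into boron would make B4-H4 more hydridic. The forecaster assumed that delivery of H4 to C3 would be the demanding part, so donating groups should lower the barrier and withdrawing groups should raise it. Two ordinary alkyl chains should make propyl the strongest donor and give the lowest barrier. The forecaster thought that cyclopropyl ring carbons would bind electrons more tightly than open-chain carbons, so that member should come next. The ether oxygen of methoxymethyl should pull density out of N5 more strongly than that ring, and the barrier should be higher again. The forecaster expected the ester carbonyl to be the strongest withdrawing influence of the four, and it expected the highest barrier for (methoxycarbonyl)methyl.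

Time for energies. Unless something else is named, an energy here is an electronic energy at ωB97M-V/def2-TZVP on geometries from B3LYP-D3(BJ)/def2-SVP in the gas phase, and a barrier is counted from the separated molecules. The blind forecast that the barriers would rise in the order the propyl member, the cyclopropyl member, the methoxymethyl member and the (methoxycarbonyl)methyl member does not hold: in rising order of the barrier in electronic energy above the separated molecules at ωB97M-V/def2-TZVP//B3LYP-D3(BJ)/def2-SVP in the gas phase: the cyclopropyl member, 0.1 kcal/mol; the methoxymethyl member, 3.7 kcal/mol, and the propyl member, 4.4 kcal/mol, about the same; the (methoxycarbonyl)methyl member, 6.0 kcal/mol. The whole series covers a range of 5.9 kcal/mol between the lowest and the highest value of the barrier in electronic energy above the separated molecules at ωB97M-V/def2-TZVP//B3LYP-D3(BJ)/def2-SVP in the gas phase in the series.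

Now the reaction energies. In rising order of the reaction energy in electronic energy between the separate, relaxed molecules of the two sides at ωB97M-V/def2-TZVP//B3LYP-D3(BJ)/def2-SVP in the gas phase: the methoxymethyl member, -27.9 kcal/mol, and the cyclopropyl member, -27.6 kcal/mol, about the same; the (methoxycarbonyl)methyl member, -25.5 kcal/mol, and the propyl member, -24.8 kcal/mol, about the same. Does the reaction energy go along with the barrier here?

Among the four members, in every pair that differs in both, the lower barrier in electronic energy above the separated molecules at ωB97M-V/def2-TZVP//B3LYP-D3(BJ)/def2-SVP in the gas phase goes with the lower reaction energy between the separate, relaxed molecules of the two sides; in two further pairs the barrier differs though the reaction energy does not.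

Now the geometry at the transition state, with the H5-O2 distance next. In rising order of the length of H5-O2 at the transition state: the (methoxycarbonyl)methyl member, 1.38 Å, and the propyl member, 1.39 Å, about the same; the cyclopropyl member, 1.44 Å, and the methoxymethyl member, 1.45 Å, about the same. Does that distance go along with the barrier?

Among the four members, in every pair that differs in both, the lower barrier in electronic energy above the separated molecules at ωB97M-V/def2-TZVP//B3LYP-D3(BJ)/def2-SVP in the gas phase goes with the longer H5-O2 distance at the transition state; in two further pairs the barrier differs though that distance does not.

The H4-C3 distance is the next quantity. In rising order of the length of H4-C3 at the transition state: the propyl member, 1.32 Å; the methoxymethyl member, 1.37 Å; the (methoxycarbonyl)methyl member, 1.41 Å, and the cyclopropyl member, 1.41 Å, about the same. Does that distance go along with the barrier?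

Among the four members, in two of the four pairs that differ in both, the lower barrier in electronic energy above the separated molecules at ωB97M-V/def2-TZVP//B3LYP-D3(BJ)/def2-SVP in the gas phase goes with the shorter H4-C3 distance at the transition state, in the other two with the longer: the two do not go one way together; in one further pair the barrier differs though that distance does not.

The bond orders are of Wiberg's kind, in the IAO basis, at B3LYP-D3(BJ)/def2-SVP. On average the four forming and breaking bonds stand at 40% of their change in bond order at the transition state of the propyl member, and the transition state of the propyl member is central. For the other three reagents, on average the four forming and breaking bonds stand at 35% of their change in bond order at the transition state of the methoxymethyl member; on average the four forming and breaking bonds stand at 36% of their change in bond order at the transition state of the (methoxycarbonyl)methyl member; on average the four forming and breaking bonds stand at 33% of their change in bond order at the transition state of the cyclopropyl member. On position along the path, the transition state of the methoxymethyl member is early, the transition state of the (methoxycarbonyl)methyl member is early and the transition state of the cyclopropyl member is early.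

How evenly do the bonds change? For the two reagents with oxygen in the group, I note a synchronicity of 0.79 at the transition state of the methoxymethyl member and a synchronicity of 0.83 at the transition state of the (methoxycarbonyl)methyl member. The two hydrocarbon groups give a synchronicity of 0.78 at the transition state of the cyclopropyl member and a synchronicity of 0.81 at the transition state of the propyl member.

Two members in detail, to keep the geometry in mind. The optimised structure has H5-O2 at 1.44 Å and H4-C3 at 1.41 Å and H5-N5 at 1.11 Å and B4-H4 at 1.36 Å at the transition state of the cyclopropyl member. B4-H4 and H4-C3 are about equally far along at the transition state of the cyclopropyl member, and at the transition state of the cyclopropyl member, H4-C3 is further along than H5-O2. For the ester-bearing reagent the calculation has H5-O2 at 1.38 Å and H4-C3 at 1.41 Å and H5-N5 at 1.13 Å and B4-H4 at 1.37 Å at the transition state of the (methoxycarbonyl)methyl member. H5-O2 and H5-N5 are about equally far along at the transition state of the (methoxycarbonyl)methyl member.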